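`C[NH:5][NH:1][CH2:9][C:6](C)(C)C`

The ring of atoms in which the bonds change has five members at the saddle point, H5, N5, N1, C9 and C6, all but the hydrogen labelled in `C[NH:5][NH:1][CH2:9][C:6](C)(C)C>>C/[N:5]=[NH+:1]\[CH2-:9].C[CH:6](C)C`. A carbon-hydrogen bond forms, a carbon-carbon bond breaks, a hydrogen-nitrogen bond breaks and a nitrogen-nitrogen single bond becomes a double bond: this step and the other members of its class, steps that start from one molecule, taken from a public data set and computed anew, share this pattern of bonds. Membership goes by the changing bonds and by which of them share an atom, not by what else the molecule bears; the largest member has 10 non-hydrogen atoms.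

My notes on the drawing: the reactant `C[NH:5][NH:1][CH2:9][C:6](C)(C)C` is a neutral open-chain hydrazine. N5 bears a methyl group and H5 alongside its bond to N1. N1 bears one hydrogen and the methylene carbon C9. C9 has two hydrogens and a bond to C6, the quaternary centre of a tert-butyl group, and C6 carries three methyl groups besides C9.

Now the bonds by label: N5-H5 breaks, C6-C9 breaks and C6-H5 forms. H5 is the atom shared by N5-H5 and C6-H5, and C6 is the atom shared by C6-H5 and C6-C9. One neutral molecule gives two neutral molecules. One product, `C[CH:6](C)C`, is isobutane, in which C6 bears the former H5 and the three methyl groups. The other, `[CH2-:9]/[NH+:1]=[N:5]\C`, has N1-N5 as a double bond, with the methyl group on N5. N1 there bears its hydrogen and a formal plus charge, and C9 is a methylene end with a formal minus charge.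

In this class one molecule passes through the saddle point; its barriers here are measured from the minimum at the reactant end of the path, at B3LYP-D3(BJ)/def2-SVP, on that level's own geometries and harmonic frequencies, the gas ideal at 1 atm, 298.15 K. Three terms lead from the electronic barrier to the free energy of activation: zero-point energy, thermal enthalpy, and minus the temperature times the entropy, each as a change. For this step the calculation gives 73.7 kcal/mol in electronic energy and 67.9 kcal/mol in free energy: its correction is -5.8 kcal/mol. One molecule keeps its translation and nearly all its rotation: the entropy term alone comes to -0.8 kcal/mol. Over 51 counted steps of the class: a median correction of -5.5 kcal/mol, -6.5 kcal/mol to -4.6 kcal/mol for four in five; this step's correction lies inside that range. Taking 5.5 kcal/mol off the electronic barrier of each of these steps gave the one in free energy to within 1.0 kcal/mol in at least four cases in five: the margin to keep. Checked on this step itself: 68.2 kcal/mol from the rule, 67.9 kcal/mol from the calculation, a distance of 0.3 kcal/mol, inside the margin. B3LYP-D3(BJ)/def2-SVP puts this step's electronic barrier too low: on the same geometries ωB97M-V/def2-TZVP gives 82.4 kcal/mol.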